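The 4-fluorophenyl member: `Fc1ccc([C@@H:5]2[CH2:4][C:1](C(F)(F)F)=[N:8]2)cc1>>Fc1ccc(/[CH:5]=[N:8]/[C:1](C(F)(F)F)=[CH2:4])cc1`

The propanoyl member: `CCC(=O)[C@H:5]1[CH2:4][C:1](C(F)(F)F)=[N:8]1>>CCC(=O)/[CH:5]=[N:8]/[C:1](C(F)(F)F)=[CH2:4]`

The two reactions drawn here belong to one class: read from left to right, each is a four-electron ring opening of a 1-azetine.

Both reactions start from the same kind of ring: four members, three carbons and one nitrogen, with one carbon-nitrogen double bond. The ring atoms run C1, C4, C5, N8 and back to C1. C1 carries a trifluoromethyl group and is doubly bonded to N8. C4 is a methylene carbon. C5 carries one hydrogen and the group that differs between the members. In both reactions C4-C5 breaks and the ring opens. N8-C5 rises to a double bond, C4-C1 rises to a double bond, and C1-N8 drops to a single bond. The one changed group stands directly on C5, an end of the breaking bond. In the 4-fluorophenyl member, a ring carbon of a benzene ring is joined to C5, and the fluorine sits on the ring carbon opposite that point of attachment. In the propanoyl member, a carbonyl carbon is joined to C5, and this carbon also bears an ethyl chain. Each product is an open chain running C4, C1, N8, C5, with the single bond C1-N8 between the double bonds C4-C1 and N8-C5. In it, C4 is a terminal methylene carbon, C1 keeps the trifluoromethyl group, and C5 keeps its hydrogen and the member's own group.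

The kind of energy and the medium stay the same throughout: electronic energy, in the gas phase; at 1.0 kcal/mol or less a gap counts as too close to call; either member's barrier starts from the reactant at its lowest located minimum; the geometries come from B3LYP-D3(BJ)/def2-SVP for both levels.

The barriers at B3LYP/def2-SVP are 25.3 kcal/mol for the 4-fluorophenyl member and 31.8 kcal/mol for the propanoyl member; the gap is 6.5 kcal/mol, and the lower barrier is the 4-fluorophenyl member's.

For the 4-fluorophenyl member the barrier at B3LYP-D3(BJ)/def2-SVP is 25.4 kcal/mol, for the propanoyl member it is 31.7 kcal/mol, a gap of 6.3 kcal/mol with the 4-fluorophenyl member as the lower.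

Going from B3LYP/def2-SVP to B3LYP-D3(BJ)/def2-SVP, the barrier of the 4-fluorophenyl member moves by +0.1 kcal/mol, that of the propanoyl member by -0.1 kcal/mol: the gap (the propanoyl member's barrier less the 4-fluorophenyl member's) goes from +6.5 kcal/mol to +6.3 kcal/mol and so moves by 0.2 kcal/mol.

Taking the counted pairs of the class together, 399 pairs of 336 reactions, barriers move by 0.3 kcal/mol in the median, gaps by 0.2 kcal/mol, each taken without its sign; in eight of ten pairs the gap moves by 0.8 kcal/mol at most; of the 266 pairs with a called gap at B3LYP/def2-SVP the order is the same at B3LYP-D3(BJ)/def2-SVP for 254, the other way round for none and too close to call for 12; this pair is among those counted.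

For a further pair of this class, the gap at B3LYP/def2-SVP stands for the gap at B3LYP-D3(BJ)/def2-SVP, give or take 0.8 kcal/mol in eight cases of ten; against a gap's 0.2 kcal/mol, a barrier's own median move is 0.3 kcal/mol: more, but not twice as much; the 0.8 kcal/mol comes from the spread of the gaps' moves and says nothing of the error of either level.

With 0.2 kcal/mol, the move of this pair's gap lies within the allowance of 0.8 kcal/mol; the pair's order holds: the 4-fluorophenyl member has the lower barrier at B3LYP/def2-SVP and at B3LYP-D3(BJ)/def2-SVP.

How often such an estimate holds was counted on some computed cases of the class; for further cases it may hold less often.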